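Start at the reactant end of the path, before any bond has started to change. The step as drawn is `N#Cc1cccc([C:8](=[O:9])[N-:2][N+:1]#[C:6]c2ccccc2)c1>>N#Cc1cccc(-[c:8]2[o:9][c:6](-c3ccccc3)[n:1][n:2]2)c1`. As drawn, from left to right, this step is a ring closure of an N-acyl nitrile imine to a 1,3,4-oxadiazole.

The reactant is one open molecule with a chain of five atoms at its centre: O9, C8, N2, N1 and C6, in that sequence. O9 is the carbonyl oxygen, double-bonded to C8. C8 is the carbonyl carbon, and it also holds N2 by a single bond. N2 carries a formal negative charge, and its neighbour N1 carries a formal positive charge. N1 is tied to C6 by a triple bond. The molecule as a whole is neutral, with those two charges on adjacent atoms.

Two aryl groups sit on the carbons of the chain. C8 bears a benzene ring with a cyano group meta to the point of attachment, and C6 bears a plain phenyl group. N2, N1 and O9 carry no substituent at all: each is bonded only to atoms of the chain. Each aryl group is joined to its chain carbon by a single bond, and those two bonds stand unchanged in the product. The cyano group is also drawn the same on both sides.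

O9 and C6 are the two ends of the chain, so joining them closes a ring. C6-O9 is the one new bond that forms. Nothing leaves the molecule, and the product holds the same atoms as the reactant. The other changes lie in bonds that are already there. Write the product with alternating double bonds and read them off. N2-C8 rises to a double bond. C8-O9 drops to a single bond. C6-N1 goes from the triple bond of the reactant to a double bond. The two nitrogens stay bonded to each other, and both formal charges are gone in the product.

The product holds one new five-membered ring of one oxygen, two nitrogens and two carbons. O9 is now bonded to both C6 and C8, and each of these carbons keeps its aryl group, the phenyl group on C6 and the cyano-bearing ring on C8.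

Energies are electronic, at B3LYP-D3(BJ)/def2-SVP in the gas phase, counted from the minimum at the reactant end of the path; how far a bond has come means the share made of its change in Wiberg bond order between the path's two ends. The barrier comes to 6.7 kcal/mol, the reaction energy to -31.0 kcal/mol. The saddle point in numbers: C6-O9 2.30 Å (bond order 0.21). There the forming bond has come 16% of its way; in its class, 44 steps computed alike, the median is 16% and eight of ten lie between 16% and 17%: this step lies at the lower edge of that span, within a point of its end. Cut in two at their median reaction energy, -31.9 kcal/mol, these steps stand so: the more downhill half has its saddle points at a median of 16%, the other half at 17%: within a point of each other: in this class the two halves do not part; this step is of the less downhill half. Its class beside two others computed alike, in the order of their median reaction energies; each gives that median and the median of how far the bonds have come at the saddle points: this step's own class, 44 steps: -31.9 kcal/mol, 16%; 55 steps of the kind a 4 pi electrocyclic ring closure of a pentadienyl cation: -19.9 kcal/mol, 29%; 75 steps of the kind a 1,3-shift of a silyl group from nitrogen to oxygen: +4.7 kcal/mol, 50%. A next step of this step's class has one point to allow for around the class's median: eight of ten or more of its steps keep within that. With the geometries unchanged, a better level, ωB97M-V/def2-TZVP, gives this step a reaction energy of -39.2 kcal/mol. At ωB97M-V/def2-TZVP the median reaction energy for this step's class would be about -41 kcal/mol in place of -31.9 kcal/mol.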